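`C/[C:2](c1c(F)c(F)c(F)c(F)c1F)=[S+:1]\[O-:7].N#C[C:3]#[C:4]C#N`

What stays the same in both reactions? One partner is the same molecule, `N#C[C:3]#[C:4]C#N`, with a cyano group on each of C3 and C4. On the other side the reacting unit is also shared: C2 is doubly bonded to S1, S1 bears a formal positive charge and carries O7, which bears a formal negative one, and C2 has a methyl group. One member's step is drawn as `C/[C:2](c1c(F)c(F)c(F)c(F)c1F)=[S+:1]\[O-:7].N#C[C:3]#[C:4]C#N>>C[C@@:2]1(c2c(F)c(F)c(F)c(F)c2F)[S:1][O:7][C:4](C#N)=[C:3]1C#N`. C2-C3 and O7-C4 are the new bonds, and the product ring holds five atoms: C2, S1, O7, C4 and C3.

Only the second group on C2 differs: pentafluorophenyl in `C/[C:2](=[S+:1]\[O-:7])c1c(F)c(F)c(F)c(F)c1F` and isopropyl in `C/[C:2](=[S+:1]\[O-:7])C(C)C`. This group sits directly on C2, an atom that takes on a new bond in the step. What does the exchange do to the barrier, and what happens at each new bond?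

A claim about a barrier needs its terms stated: barriers are counted from the separated molecules; unless something else is named they are given in electronic energy, in the gas phase, at ωB97M-V/def2-TZVP//B3LYP-D3(BJ)/def2-SVP. On those terms, going from the pentafluorophenyl member to the isopropyl member lowers the barrier in electronic energy above the separated molecules at ωB97M-V/def2-TZVP//B3LYP-D3(BJ)/def2-SVP in the gas phase by 1.2 kcal/mol, from 18.1 kcal/mol to 16.9 kcal/mol.

An energy by itself tells nothing about geometry, so the saddle points need inspecting. The exchanged group stands on C2, and the question to settle is how far apart C2 and C3 remain. In the optimised structures, C2-C3 at the transition state of the pentafluorophenyl member, 2.44 Å, is shorter than that bond at the transition state of the isopropyl member, 2.54 Å. What of O7-C4, the other new bond? In the calculation, O7-C4 at the transition state of the pentafluorophenyl member, 1.87 Å, is longer than that bond at the transition state of the isopropyl member, 1.81 Å.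

Distances are still an indirect measure of bonding, and a sceptic wants the bond orders too: bond orders are Wiberg bond orders in the IAO basis, at B3LYP-D3(BJ)/def2-SVP. How much of the bonding change has happened at the saddle point? Here, the mean share of their change in bond order that the two forming bonds have made at the transition state of the pentafluorophenyl member, 32%, and that at the transition state of the isopropyl member, 32%, are about the same. How evenly do the two bonds change? For this, the synchronicity at the transition state of the pentafluorophenyl member, 0.77, is larger than that at the transition state of the isopropyl member, 0.67. Where on the path does the saddle point stand? The computed answer is that the transition state is early in both members.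

Where does the step end? For the products, the reaction energy in electronic energy between the separate, relaxed molecules of the two sides at ωB97M-V/def2-TZVP//B3LYP-D3(BJ)/def2-SVP in the gas phase for the isopropyl member, -52.2 kcal/mol, is lower than that for the pentafluorophenyl member, -48.0 kcal/mol. How much does the barrier comparison hang on the method? With the geometry's own functional, the barrier in electronic energy above the separated molecules at B3LYP-D3(BJ)/def2-SVP in the gas phase for the isopropyl member, 7.7 kcal/mol, is lower than that for the pentafluorophenyl member, 8.8 kcal/mol.

Does the C2-C3 distance go along with the barrier here?

In this pair the lower barrier in electronic energy above the separated molecules at ωB97M-V/def2-TZVP//B3LYP-D3(BJ)/def2-SVP in the gas phase goes with the longer C2-C3 distance at the transition state.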